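`Cl[C:4](=[CH2:1])[CH:8]=[O:5].C[C:7]1=[CH:3]C1`

The bonds to be made are C1-C7 and O5-C3, in the reaction drawn as `Cl[C:4](=[CH2:1])[CH:8]=[O:5].C[C:7]1=[CH:3]C1>>C[C@:7]12C[C@H:3]1[O:5][CH:8]=[C:4](Cl)[CH2:1]2`. As drawn, from left to right, this step is a hetero-Diels-Alder reaction of a heterodiene with an alkene.

What are the two molecules on the left? One is an unsaturated aldehyde: C8 carries a hydrogen and the double bond to O5, and C4, joined to C8, carries the chlorine and the double bond to the methylene end C1. The other is a methylcyclopropene, a three-membered ring with its double bond between C7 and C3.

What else stands at the reacting atoms? C7 carries the methyl group, and C3 carries one hydrogen.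

What is the molecule on the right? It is a bicycle in which a six-membered ring holding one oxygen shares an edge with a three-membered ring.

Which bonds are gone? No connection between two atoms is lost outright. C1-C4 drops to a single bond, C8-O5 drops to a single bond, C7-C3 drops to a single bond, and C4-C8 rises to a double bond.

By reaction energy is meant the difference between the separate, relaxed molecules of the two sides; one set of geometries, optimised at B3LYP-D3(BJ)/def2-SVP, serves both levels; all energies are electronic energies in the gas phase. For this step the calculation gives a reaction energy of -47.6 kcal/mol at B3LYP/def2-SVP and of -54.5 kcal/mol at B3LYP-D3(BJ)/def2-SVP, a shift of -6.9 kcal/mol. Within the class, over 174 counted steps, the shift has its median at -6.8 kcal/mol; -8.8 kcal/mol to -5.6 kcal/mol holds eight of ten; not among those counted, this step lies inside that span. As to a further step of the class, the reaction energy at B3LYP-D3(BJ)/def2-SVP is estimated as the one at B3LYP/def2-SVP less 6.8 kcal/mol, allowing 2.0 kcal/mol (how far the span above reaches from its median); that margin is on the change of level alone. On this step: -47.6 kcal/mol less 6.8 kcal/mol gives -54.4 kcal/mol, against -54.5 kcal/mol at B3LYP-D3(BJ)/def2-SVP, a gap of 0.1 kcal/mol, inside the margin.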